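Exam question: at what point of its path does the saddle point of the reaction `[CH3:5][OH:6].CC(C)[N:2]=[C:1](C)C>>[CH2:5]=[O:6].CC(C)[NH:2][CH:1](C)C` lie, and where does that place the step among the steps of its class?

Two bonds have to be made, H5-C1 and H6-N2, and two have to be broken, H5-C5 and O6-H6. The step drawn here, read from left to right, is an uncatalysed transfer of two hydrogens from an alcohol to an imine.

The alcohol is methanol, `[CH3:5][OH:6]`. C5 carries three hydrogens, H5 among them, and its remaining bond goes to O6, which carries H6. The imine is `CC(C)[N:2]=[C:1](C)C`, with C1 joined to N2 by the double bond. C1 bears two methyl groups. N2 bears an isopropyl group, whose central carbon carries two methyl groups and a hydrogen. Both partners are drawn neutral, and neither contains a ring. The two reacting carbons differ as drawn: C5 bears hydrogens and no carbon group, while C1 bears two carbon groups and no hydrogen.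

The account of the step runs through the two hydrogens. H5 passes from carbon to carbon: H5-C5 breaks and H5-C1 forms. H6 passes from oxygen to nitrogen: O6-H6 breaks and H6-N2 forms. Each hydrogen crosses from the alcohol to the imine, and both do so in the same step. The two bonds that remain between heavy atoms change their order: C5-O6 rises to a double bond, and C1-N2 drops to a single bond. Six bonds therefore change, counting these two. No bond forms between a heavy atom of one partner and a heavy atom of the other.

The products can be read off from this account. Methanol becomes formaldehyde, `[CH2:5]=[O:6]`, in which C5 keeps its other two hydrogens and is doubly bonded to O6. The imine becomes diisopropylamine, `CC(C)[NH:2][CH:1](C)C`, in which N2 carries the former H6 and two isopropyl groups. C1 is now the central carbon of one of these groups, bearing the former H5 and its two methyl groups. The isopropyl group already on N2 is drawn the same on both sides.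

Energies are electronic, at B3LYP-D3(BJ)/def2-SVP in the gas phase, counted from the complex of the two partners; how far a bond has come means the share made of its change in Wiberg bond order between the path's two ends. The barrier comes to 32.9 kcal/mol, the reaction energy to +10.0 kcal/mol. The saddle point in numbers: H5-C1 1.56 Å (bond order 0.29), H6-N2 1.09 Å (bond order 0.70), H5-C5 1.26 Å (bond order 0.62) and O6-H6 1.51 Å (bond order 0.20). On the mean the four forming and breaking bonds have come 54% of their way at the saddle point; the 38 steps of its class computed alike show a median of 52%, eight of ten between 49% and 56%: this step lies inside that span. These steps split at their median reaction energy, +2.2 kcal/mol: the less uphill half has its saddle points at a median of 50%, the other half at 53%: in this class the bonds have come less far at the saddle points of the less uphill steps; this step is of the more uphill half. Three classes, computed alike and ordered by their median reaction energies, each with that median and, behind it, the median of how far the bonds have come at its saddle points: a Diels-Alder reaction, 3,859 steps: -34.9 kcal/mol, 35%; a six-electron ring closure of a dienylketene to a cyclohexa-2,4-dienone, 118 steps: -28.6 kcal/mol, 27%; this step's class, 38 steps: +2.2 kcal/mol, 52%. Eight of ten or more of the steps of this step's class keep within 4 points of its median; allow for as much on a next step of the class; less far the less uphill that next step is.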